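Before trusting any number, what do the drawings themselves allow one to say? Take the ethyl member: `CC[N:6]=[N+:8]=[N-:2].CC(=O)OCC[C:1]#[CH:4]>>CC[n:6]1[n:8][n:2][cH:4][c:1]1CCOC(C)=O`. The azide `CC[N:6]=[N+:8]=[N-:2]` carries its ethyl group on N6, and N2 at the other end of the azide carries no group. The alkyne `[CH:4]#[C:1]CCOC(C)=O` has a hydrogen on C4 and a chain on C1, and two methylene groups separate C1 from the oxygen of the ester group. Two bonds form, N6-C1 and N2-C4, and they close a ring of five atoms in the product. In that ring the group on N6 stands next to C1 with its chain. The other member is drawn as `C[N:6]=[N+:8]=[N-:2].CC(=O)OCC[C:1]#[CH:4]>>CC(=O)OCC[c:1]1[n:6](C)[n:8][n:2][cH:4]1`. Its azide is `C[N:6]=[N+:8]=[N-:2]`, with a methyl group on N6, and the alkyne is unchanged. The whole difference is thus one methylene, and it sits directly on an atom that gains a bond.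

Can one methylene in that position be felt in the barrier? From these structures one would expect the ethyl group to bring a small penalty at the end where N6 meets C1. Its added methylene should also be a marginally better donor toward the azide. The forecaster reasoned that these small effects would pull in opposite directions. It concluded that the two barriers would be very close, with no meaningful preference for either member.

Here the level is ωB97M-V/def2-TZVP//B3LYP-D3(BJ)/def2-SVP in the gas phase, energies are told in electronic energy and a barrier is measured from the separated molecules, save where something else is named. The blind forecast that the two barriers would come out about the same does not hold: the barrier in electronic energy above the separated molecules at ωB97M-V/def2-TZVP//B3LYP-D3(BJ)/def2-SVP in the gas phase for the methyl member, 17.6 kcal/mol, is lower than that for the ethyl member, 19.1 kcal/mol. As to the size of the gap, the blind forecast of 0.3 kcal/mol for the gap between the two barriers in electronic energy above the separated molecules at ωB97M-V/def2-TZVP//B3LYP-D3(BJ)/def2-SVP in the gas phase came out 1.2 kcal/mol too small. The barrier in electronic energy above the separated molecules at ωB97M-V/def2-TZVP//B3LYP-D3(BJ)/def2-SVP in the gas phase of the ethyl member lies 1.5 kcal/mol above that of the methyl member.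

An energy alone says nothing about the structures behind it, so what has to be looked at next? The transition states, one bond at a time. The bond to examine is N6-C1, on the atom that carries the change, and then its partner N2-C4. By bond order is meant the Wiberg bond order in the IAO basis, by charge the IAO charge, at B3LYP-D3(BJ)/def2-SVP. In the optimised structure of the ethyl member, N6-C1 at the transition state of the ethyl member, 2.24 Å, is longer than N2-C4, 2.10 Å. Distances alone leave open how far each bond has come, and here the calculation is specific: N2-C4 and N6-C1 are about equally far along at the transition state of the ethyl member. The methyl member needs the same two questions. Its distances come first: N2-C4 at the transition state of the methyl member, 2.13 Å, is shorter than N6-C1, 2.23 Å. Its progress comes next: at the transition state of the methyl member, N2-C4 and N6-C1 are about equally far along.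

Do the two members differ at the reacting atoms when set side by side? In the calculation, the two members are about the same in the N6-C1 distance, the N2-C4 distance, the charge on N6, the charge on N2, the charge on C1 and the charge on C4, all at the transition state. And where on the path do these saddle points stand? Computed for each member, the transition state is early in both members.

Where does the step end? For the two triazole products, the reaction energy in electronic energy between the separate, relaxed molecules of the two sides at ωB97M-V/def2-TZVP//B3LYP-D3(BJ)/def2-SVP in the gas phase for the methyl member, -76.5 kcal/mol, and that for the ethyl member, -76.9 kcal/mol, are about the same.

One doubt remains: does the effect hang on the method chosen for the energies? Computed once more on the same geometries, the barrier in electronic energy above the separated molecules at B3LYP-D3(BJ)/def2-SVP in the gas phase for the methyl member, 10.8 kcal/mol, is lower than that for the ethyl member, 12.0 kcal/mol.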